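`C/[N:8]=[N+:2](\C)[N-:6]c1cccc(F)c1.Br[C:7]#[CH:1]`

Bonds to make: N8-C1 and N6-C7, in `C/[N:8]=[N+:2](\C)[N-:6]c1cccc(F)c1.Br[C:7]#[CH:1]>>C[N:8]1[N:2](C)[N:6](c2cccc(F)c2)[C:7](Br)=[CH:1]1`. As drawn, no bond breaks outright. N8-N2 drops to a single bond. C1-C7 is a triple bond on the left and a double bond on the right. N8 and N2 each carry a methyl group, N6 carries the fluorophenyl ring, C7 carries the bromine and C1 carries a hydrogen. On the left, N2 has the formal plus charge and N6 the formal minus charge, and neither charge is drawn in the product. N8, N2, N6, C7 and C1 make up the product's ring of five atoms.

The step drawn here, read from left to right, is a 1,3-dipolar cycloaddition of an azimine to an alkyne.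

Setup to remember: the saddle point and the minima on both sides were optimised at B3LYP-D3(BJ)/def2-SVP in the gas phase. Every other level here is a single point on those geometries. At the saddle point, the reacting atoms form a ring of five atoms. Open questions for these notes: how high is the barrier at the geometry's own level, what does each single point give for this saddle point, and how far does each one stand from the geometry's own level?

Unless something else is named, an energy here is an electronic energy at B3LYP-D3(BJ)/def2-SVP in the gas phase, and a barrier is counted from the separated molecules. The calculation gives a barrier of 11.0 kcal/mol in electronic energy above the separated molecules at B3LYP-D3(BJ)/def2-SVP in the gas phase.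

I'll take the single points one at a time, in an order I can reuse. The first brings a barrier of 20.6 kcal/mol in electronic energy above the separated molecules at B3LYP/def2-SVP//B3LYP-D3(BJ)/def2-SVP in the gas phase. Swapping the basis set, the second brings a barrier of 19.2 kcal/mol in electronic energy above the separated molecules at B3LYP/6-31G(d)//B3LYP-D3(BJ)/def2-SVP in the gas phase. The third stays with that basis set and brings a barrier of 9.6 kcal/mol in electronic energy above the separated molecules at B3LYP-D3(BJ)/6-31G(d)//B3LYP-D3(BJ)/def2-SVP in the gas phase. The fourth returns to the basis set of the geometry and brings a barrier of 10.2 kcal/mol in electronic energy above the separated molecules at PBE0-D3(BJ)/def2-SVP//B3LYP-D3(BJ)/def2-SVP in the gas phase. The fifth brings a barrier of 16.5 kcal/mol in electronic energy above the separated molecules at M06-2X/def2-TZVP//B3LYP-D3(BJ)/def2-SVP in the gas phase.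

Now the product side, with `CN1C=C(Br)N(c2cccc(F)c2)N1C` on the right. For the geometry's own level, the calculation has a reaction energy of -58.8 kcal/mol in electronic energy between the separate, relaxed molecules of the two sides at B3LYP-D3(BJ)/def2-SVP in the gas phase. The first single point brings a reaction energy of -49.8 kcal/mol in electronic energy between the separate, relaxed molecules of the two sides at B3LYP/def2-SVP//B3LYP-D3(BJ)/def2-SVP in the gas phase. The second brings a reaction energy of -50.5 kcal/mol in electronic energy between the separate, relaxed molecules of the two sides at B3LYP/6-31G(d)//B3LYP-D3(BJ)/def2-SVP in the gas phase. The third brings a reaction energy of -59.5 kcal/mol in electronic energy between the separate, relaxed molecules of the two sides at B3LYP-D3(BJ)/6-31G(d)//B3LYP-D3(BJ)/def2-SVP in the gas phase. The fourth brings a reaction energy of -66.7 kcal/mol in electronic energy between the separate, relaxed molecules of the two sides at PBE0-D3(BJ)/def2-SVP//B3LYP-D3(BJ)/def2-SVP in the gas phase. The fifth brings a reaction energy of -56.5 kcal/mol in electronic energy between the separate, relaxed molecules of the two sides at M06-2X/def2-TZVP//B3LYP-D3(BJ)/def2-SVP in the gas phase.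

Back to the barrier, and to the distance of each single point from the geometry's own level, in the same order as before. For the first single point, set against B3LYP-D3(BJ)/def2-SVP, B3LYP/def2-SVP//B3LYP-D3(BJ)/def2-SVP raises the barrier, counted from the separated molecules, by 9.6 kcal/mol, both in electronic energy in the gas phase. For the second, set against B3LYP-D3(BJ)/def2-SVP, B3LYP/6-31G(d)//B3LYP-D3(BJ)/def2-SVP raises the barrier, counted from the separated molecules, by 8.2 kcal/mol, both in electronic energy in the gas phase. For the third, set against B3LYP-D3(BJ)/def2-SVP, B3LYP-D3(BJ)/6-31G(d)//B3LYP-D3(BJ)/def2-SVP lowers the barrier, counted from the separated molecules, by 1.4 kcal/mol, both in electronic energy in the gas phase. For the fourth, set against B3LYP-D3(BJ)/def2-SVP, PBE0-D3(BJ)/def2-SVP//B3LYP-D3(BJ)/def2-SVP moves the barrier, counted from the separated molecules, by 0.8 kcal/mol, which counts as about the same, both in electronic energy in the gas phase. For the fifth, set against B3LYP-D3(BJ)/def2-SVP, M06-2X/def2-TZVP//B3LYP-D3(BJ)/def2-SVP raises the barrier, counted from the separated molecules, by 5.5 kcal/mol, both in electronic energy in the gas phase.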